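Five groups take turns on one carbon of this reaction: which other quantity changes with the barrier from member to member?

I start with one member as drawn: `C[N-:7][N+:9]#[C:5]c1cc(F)cc(F)c1.C1C[C:2](=[O:3])C1>>C[N:7]1[N:9]=[C:5](c2cc(F)cc(F)c2)[O:3][C:2]12CCC2`. What do all five share? I read it off the labels. N7 carries the methyl group and the negative charge. N9 carries the positive charge and a triple bond to C5. The partner is a ketone, with O3 double-bonded to C2 inside a ring of four carbons. Two bonds form: C5-O3 and N7-C2. O3-C2 drops to a single bond. C5-N9 is drawn triple on the left and double on the right. At the transition state, the reacting atoms form a ring of five atoms.

Now what differs. Only the group on C5 changes, and it is attached straight to that reacting atom. The ketone stays the same in all five. I call the ring carbon bonded to C5 the attachment carbon, and I sort the members by where their substituents stand. In the 3,5-difluorophenyl member, `C[N-][N+]#Cc1cc(F)cc(F)c1`, fluorine sits on both ring carbons two bonds from the attachment carbon. The 3-chlorophenyl member, `C[N-][N+]#Cc1cccc(Cl)c1`, has one chlorine at such a place. Those two make one group. The 2-fluorophenyl member, `C[N-][N+]#Cc1ccccc1F`, and the pentafluorophenyl member, `C[N-][N+]#Cc1c(F)c(F)c(F)c(F)c1F`, make another: each has fluorine right next to the attachment carbon. In the pentafluorophenyl member, every other ring position bears fluorine. The 4-cyanophenyl member, `C[N-][N+]#Cc1ccc(C#N)cc1`, stands alone, with its cyano group opposite the attachment carbon.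

How high is each climb? I fix the ground: the setting, unless another is named: electronic energy, ωB97M-V/def2-TZVP//B3LYP-D3(BJ)/def2-SVP, the gas phase, with a barrier measured from the separated molecules. In rising order of the barrier in electronic energy above the separated molecules at ωB97M-V/def2-TZVP//B3LYP-D3(BJ)/def2-SVP in the gas phase: the 2-fluorophenyl member, 3.0 kcal/mol, and the 4-cyanophenyl member, 3.0 kcal/mol, about the same; the 3,5-difluorophenyl member, 4.3 kcal/mol, and the 3-chlorophenyl member, 4.4 kcal/mol, about the same; the pentafluorophenyl member, 7.9 kcal/mol. Across the five, the calculation gives a range of 4.9 kcal/mol between the lowest and the highest value of the barrier in electronic energy above the separated molecules at ωB97M-V/def2-TZVP//B3LYP-D3(BJ)/def2-SVP in the gas phase in the series.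

Where does the transition state stand on the path? For bonds and charges, the charges are IAO charges and the bond orders are of Wiberg's kind, in the IAO basis, at B3LYP-D3(BJ)/def2-SVP. The transition state is early in all five members.

How far has each new bond come? I take the group with fluorine next to the attachment carbon. C5-O3 has covered 24% of the way to its product bond order at the transition state of the 2-fluorophenyl member, and N7-C2 has covered 33% of the way to its product bond order. I go on to its partner in that group. C5-O3 has covered 24% of the way to its product bond order at the transition state of the pentafluorophenyl member, and N7-C2 has covered 33% of the way to its product bond order. Now the 4-cyanophenyl member. C5-O3 has covered 23% of the way to its product bond order at the transition state of the 4-cyanophenyl member, and N7-C2 has covered 30% of the way to its product bond order.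

The varied group sits on C5. The next thing I ask for is the charge on that atom. The calculation puts a charge of 0.17 e on C5 at the transition state of the 3,5-difluorophenyl member, and beside it stands a charge of 0.15 e on C5 at the transition state of the pentafluorophenyl member. I move across the forming ring to C2. There I read a charge of 0.35 e on C2 at the transition state of the 3,5-difluorophenyl member, and next to it a charge of 0.34 e on C2 at the transition state of the pentafluorophenyl member.

I turn to the reaction energy of each member. In rising order of the reaction energy in electronic energy between the separate, relaxed molecules of the two sides at ωB97M-V/def2-TZVP//B3LYP-D3(BJ)/def2-SVP in the gas phase: the 4-cyanophenyl member, -60.0 kcal/mol; the 3,5-difluorophenyl member, -58.9 kcal/mol, and the 3-chlorophenyl member, -58.3 kcal/mol, about the same; the 2-fluorophenyl member, -57.1 kcal/mol; the pentafluorophenyl member, -53.6 kcal/mol.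

Does the reaction energy go along with the barrier here?

Among the five members, in six of the eight pairs that differ in both, the lower barrier in electronic energy above the separated molecules at ωB97M-V/def2-TZVP//B3LYP-D3(BJ)/def2-SVP in the gas phase goes with the lower reaction energy between the separate, relaxed molecules of the two sides, in the other two with the higher.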